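Two molecules meet in `C[C:6]1=[N+:5]([O-:8])CCC1.C/[CH:7]=[CH:9]\[N+](=O)[O-]>>C[C@:6]12CCC[N:5]1[O:8][C@@H:9]([N+](=O)[O-])[C@H:7]2C`, and the groups on the reacting atoms can be read straight from the drawing. In the first partner, C6 carries a methyl group and is double-bonded to N5. Both atoms sit in a ring of five atoms, closed by three methylene carbons. N5 bears a formal positive charge, and O8, attached to N5, bears a formal negative charge. In the second partner, C7 carries a methyl group and C9 carries the nitro group, with a double bond between these two carbons.

The step drawn here, read from left to right, is a 1,3-dipolar cycloaddition of a nitrone to an alkene.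

Two bonds form, C6-C7 and O8-C9. C6-N5 drops to a single bond, and C7-C9 drops to a single bond. At the transition state, C6, N5, O8, C9 and C7 form a ring of five atoms, and this saddle point is endo, with the nitro group as the reference. One saddle point, then, but which number is its barrier? How high is it in bare electronic energy, what does each further kind of energy make of it, and what happens when the method changes while the geometries stay as they are?

A convention comes first: the level is ωB97M-V/def2-TZVP//B3LYP-D3(BJ)/def2-SVP in the gas phase, the energies are given in electronic energy and a barrier is counted from the separated molecules, unless something else is named. On that footing, the calculation finds a barrier that comes to 13.3 kcal/mol above the separated molecules, in electronic energy at ωB97M-V/def2-TZVP//B3LYP-D3(BJ)/def2-SVP in the gas phase.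

The first step away from the bare electronic energy brings in the zero-point term, and the saddle point then stands at a barrier that comes to 15.4 kcal/mol above the separated molecules, in electronic energy with zero-point energy at ωB97M-V/def2-TZVP//B3LYP-D3(BJ)/def2-SVP in the gas phase. Enthalpy comes next, with a barrier that comes to 14.4 kcal/mol above the separated molecules, in enthalpy at ωB97M-V/def2-TZVP//B3LYP-D3(BJ)/def2-SVP in the gas phase.

The next quantity is the one that enters the rate expression of transition-state theory, the reversible work of carrying the reacting molecules to the transition state at constant temperature and pressure. The harmonic treatment gives a barrier that comes to 29.5 kcal/mol above the separated molecules, in free energy (harmonic, 1 atm) at ωB97M-V/def2-TZVP//B3LYP-D3(BJ)/def2-SVP in the gas phase. Handling the low modes after Grimme gives a barrier that comes to 29.8 kcal/mol above the separated molecules, in free energy (low modes after Grimme, 1 atm) at ωB97M-V/def2-TZVP//B3LYP-D3(BJ)/def2-SVP in the gas phase. The standard state is the remaining choice, and the harmonic treatment then arrives at a barrier that comes to 27.6 kcal/mol above the separated molecules, in free energy (harmonic, 1 M) at ωB97M-V/def2-TZVP//B3LYP-D3(BJ)/def2-SVP in the gas phase. With the low modes after Grimme, the same choice leads to a barrier that comes to 27.9 kcal/mol above the separated molecules, in free energy (low modes after Grimme, 1 M) at ωB97M-V/def2-TZVP//B3LYP-D3(BJ)/def2-SVP in the gas phase.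

The method is the other variable here, and level after level on the same structures (the saddle point and the minima on both sides, from B3LYP-D3(BJ)/def2-SVP), the barrier in electronic energy above the separated molecules in the gas phase reads 7.0 kcal/mol at B3LYP-D3(BJ)/def2-SVP, 11.3 kcal/mol at M06-2X/6-311+G(d,p), 8.5 kcal/mol at M06-2X/6-31G(d), 11.4 kcal/mol at PBE0-D3(BJ)/def2-TZVP and 13.3 kcal/mol at ωB97M-V/def2-TZVP. Set against the geometry's own level, in electronic energy in the gas phase, the change from B3LYP-D3(BJ)/def2-SVP to M06-2X/6-31G(d)//B3LYP-D3(BJ)/def2-SVP raises the barrier, counted from the separated molecules, by 1.5 kcal/mol. In a second comparison, in electronic energy in the gas phase, the change from B3LYP-D3(BJ)/def2-SVP to M06-2X/6-311+G(d,p)//B3LYP-D3(BJ)/def2-SVP raises the barrier, counted from the separated molecules, by 4.3 kcal/mol. In a third, in electronic energy in the gas phase, the change from B3LYP-D3(BJ)/def2-SVP to PBE0-D3(BJ)/def2-TZVP//B3LYP-D3(BJ)/def2-SVP raises the barrier, counted from the separated molecules, by 4.4 kcal/mol.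

The step leads to the bicyclic product. It has a -20.7 kcal/mol reaction energy between the minima at the two ends of the path, in electronic energy at ωB97M-V/def2-TZVP//B3LYP-D3(BJ)/def2-SVP in the gas phase. The path also shows a -12.6 kcal/mol reaction energy between the minima at the two ends of the path, in electronic energy at B3LYP-D3(BJ)/def2-SVP in the gas phase.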